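`[N-:5]=[N+:1]=[O:8].C/[CH:9]=[CH:4]/CC#N>>C[C@@H:9]1[O:8][N:1]=[N:5][C@H:4]1CC#N`

`[N-:5]=[N+:1]=[O:8].C/[CH:9]=[CH:4]/C1CCC1>>C[C@@H:9]1[O:8][N:1]=[N:5][C@H:4]1C1CCC1`

The pair shown is made of two reactions of a single class: each time, from left to right as drawn, a 1,3-dipolar cycloaddition of nitrous oxide to an alkene.

One swap separates the two: the group on C4 is a cyanomethyl group in the cyanomethyl member and a cyclobutyl group in the cyclobutyl member. Left-hand side, both members: two separate molecules, nitrous oxide as the chain of N5, N1 and O8, with a formal negative charge on N5 and a formal positive charge on N1, and the alkene with its double bond between C9 and C4. Right-hand side, both members: one molecule, a ring of five atoms running C9, O8, N1, N5, C4. Two bonds are there that the left-hand side lacks: O8-C9 forms and N5-C4 forms, and they close the ring. Nothing comes apart as drawn: O8-N1 drops to a single bond, C9-C4 drops to a single bond, and the formal charges are gone. Now the varied group. On the left it hangs on C4, an alkene carbon; on the right it hangs on C4 again, now a ring carbon bonded to N5. It sits directly on an atom whose bonds change, in both members and on both sides. In the cyanomethyl member the point of attachment is a methylene carbon carrying the cyano group; in the cyclobutyl member it is a carbon of the four-membered ring.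

Lower means further towards the negative; at 1.0 kcal/mol or less apart, two reaction energies are too close to call; the four reaction energies are electronic energies, computed at B3LYP-D3(BJ)/def2-SVP; in the solvent model no structure is relaxed again: reactants and products stand as optimised in the gas phase; a reaction energy is, for both members, the difference between the separate, relaxed molecules of the two sides, left-hand side subtracted from right-hand side.

For the reaction energy in the gas phase the calculation returns -8.0 kcal/mol for the cyanomethyl member and -10.2 kcal/mol for the cyclobutyl member, so that the cyclobutyl member lies 2.2 kcal/mol lower.

In a conductor-like polarizable continuum model of toluene, -9.3 kcal/mol is computed as the reaction energy of the cyanomethyl member, -11.5 kcal/mol as that of the cyclobutyl member; the cyclobutyl member's reaction energy is the lower of the two, by 2.2 kcal/mol.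

Subtracting the cyanomethyl member's reaction energy from the cyclobutyl member's gives the energy of a formal exchange: the cyclobutyl member's reaction forwards, the cyanomethyl member's backwards.

The cyanomethyl member's reaction energy shifts by -1.3 kcal/mol between the gas phase and the conductor-like model of toluene; the cyclobutyl member's shifts by -1.3 kcal/mol: the difference stays at -2.2 kcal/mol, the same to the tenth.

The count for this class covers 242 pairs built from 211 reactions: 0.3 kcal/mol is the median size of a difference's change, 1.0 kcal/mol that of a reaction energy's shift; in eight pairs out of ten the change is 0.6 kcal/mol or less; 177 pairs can be ranked in the gas phase, and in the conductor-like model of toluene the ranking is unchanged in 166, reversed in none and lost, as too close, in 11; this pair is one of the pairs counted for the class.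

Looking ahead to the next pair of this class, the difference in the gas phase serves as the estimate in the conductor-like model of toluene, to within 0.6 kcal/mol eight times out of ten; the lower member stays the lower in 166 of 177 pairs that can be ranked; single reaction energies are shifted at least twice as much, 1.0 kcal/mol against 0.3 kcal/mol in the median; the counts compare one setting with the other and give no verdict on the continuum model.

The rule holds exactly here: the difference is the same to the tenth at both settings; and the cyclobutyl member keeps the lower reaction energy from the gas phase to the conductor-like model of toluene.

How often such an estimate holds was counted on some computed cases of the class; for further cases it may hold less often.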